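The bonds at issue belong to the step `[Au+:1]<-1(<-[P:2](c2c(cccc2)-c2ccccc2)(C(C)(C)C)C(C)(C)C)<-[CH:4]#[C:3]1CN[C:5](=[O:6])C1(CC1)c1cccc(C(=O)c2ccccc2)c1>>[Au:1](/[CH:4]=[C:3]1\C[NH+]=[C:5]([O:6]1)C1(CC1)c1cccc(C(c2ccccc2)=O)c1)<-[P:2](C(C)(C)C)(c1ccccc1-c1ccccc1)C(C)(C)C`. As drawn, C3-O6 forms, and Au1-C3 breaks. What happens here is the closure of a five-membered ring by an amide oxygen on a gold-bound alkyne. In the starting complex Au1 bears a biphenylyl di-tert-butylphosphine, and the same metal holds the terminal alkyne C4-C3 side-on. A methylene arm on C3 leads through the amide nitrogen to C5, and C5 carries O6 and a cyclopropane carbon that bears a benzoylphenyl group. At the end of the step, C3, O6, C5, the nitrogen and the methylene carbon make up a ring, and Au1 is bonded to C4 and the phosphorus P2. The origin of both geometries and energies is a neural network potential, OrbMol v2. The system carries one positive charge, and the counterion was left out.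

The forecaster had the drawing, the kind of step, the method and a note on the starting form, but no number. The forecaster reasoned that the strongly donating phosphine kept gold electron-rich and tempered its activation of the alkyne, yet the cationic metal still drew electron density from that alkyne. It took gold to sit already slipped towards C4 on the terminal alkyne, with partial positive charge on C3, and judged that attack at C3 needed only a further slide of gold onto C4. O6 seemed a good nucleophile, enriched by donation from the amide nitrogen, and it appeared to need little rotation to reach C3. The quaternary carbon beyond C5 was thought to add slight donation without hindering O6, and the remote benzoyl group to matter little. With the charge passing from the metal complex to a delocalised oxazolinium unit in the gas phase, the forecaster took the step to be easy and exothermic, with an early saddle point and a barrier set by bending the alkyne and closing the ring.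

The calculated path answers this forecast bond by bond. At the top C3-O6 is 1.93 Å, at the finish 1.47 Å. The forecast of 2.10 Å for C3-O6 at the saddle was 0.17 Å too long. Au1-C3 is 2.30 Å at the outset, 2.74 Å at the top and 2.99 Å at the finish. For Au1-C3 in the transition structure the forecast came to 2.72 Å, 0.02 Å too short. Au1-C4 is 2.11 Å at the top, against 2.23 Å at the outset and 2.06 Å at the finish, and C4-C3 stands at 1.26 Å at the top, against 1.22 Å at the outset and 1.31 Å at the finish. At the outset O6-C5 is 1.22 Å, at the top 1.25 Å, at the finish 1.29 Å. OrbMol v2 approximates ωB97M-V/def2-TZVPD, and a small network taught at that level on like steps corrected its electronic energies. At the top the angle P2-Au1-C4 is 166°, at the finish 176°. The zero is the first minimum, with gas-phase electronic energy. The calculation finds a 14.6 kcal/mol barrier. The path was followed from one initial conformer. On the barrier the forecaster gave 10.0 kcal/mol, which is 4.6 kcal/mol too low. End minus start is -0.3 kcal/mol, too little to call one the lower. Only this one step of the cycle was calculated.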